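Two bonds have to be made in `Cl[C:1]1=[CH:2]C[CH:5]=[CH:6]1.C1COC([CH:3]=[O:4])O1>>Cl[C:1]1=[CH:6][C@@H:5]2C[C@H:2]1[C@@H:3](C1OCCO1)[O:4]2`: C2-C3 forms and C5-O4 forms, and the drawing shows no bond lost outright. The remaining changes are in the bonds already present. In the five-membered carbon ring of `Cl[C:1]1=[CH:2]C[CH:5]=[CH:6]1`, C2-C1 drops to a single bond, C6-C5 drops to a single bond, and C1-C6 rises to a double bond. In `[O:4]=[CH:3]C1OCCO1`, the aldehyde group opens its carbon-oxygen double bond: C3-O4 drops to a single bond. C2 and C5, the ends of the diene, are linked through a methylene carbon, which remains in the product as a one-atom bridge between them. Chlorine stands on C1 on both sides of the reaction, and C3 keeps its ring with two oxygens.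

The step drawn here, read from left to right, is a hetero-Diels-Alder reaction of a diene with a heterodienophile.

The saddle point of this step and the minima on both sides were optimised at B3LYP-D3(BJ)/def2-SVP in the gas phase, and every other level here is a single point on those structures. At the saddle point the reacting atoms form a ring of six atoms, and the shape is exo. How high is the barrier, what is the energy of the whole reaction, and how far do these numbers differ from level to level? Unless something else is named, an energy here is an electronic energy at B3LYP-D3(BJ)/def2-SVP in the gas phase and a barrier is counted from the separated molecules. The step starts from a barrier of 8.3 kcal/mol at B3LYP-D3(BJ)/def2-SVP in the gas phase, in electronic energy, above the separated molecules. Between the reactants and `ClC1=C[C@@H]2C[C@H]1[C@@H](C1OCCO1)O2` the calculation finds a -16.7 kcal/mol reaction energy at B3LYP-D3(BJ)/def2-SVP in the gas phase, in electronic energy, between the separate, relaxed molecules of the two sides.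

The first single point uses M06-2X/6-31G(d). It returns a barrier of 10.7 kcal/mol at M06-2X/6-31G(d)//B3LYP-D3(BJ)/def2-SVP in the gas phase, in electronic energy, above the separated molecules. For the whole reaction it returns a -22.9 kcal/mol reaction energy at M06-2X/6-31G(d)//B3LYP-D3(BJ)/def2-SVP in the gas phase, in electronic energy, between the separate, relaxed molecules of the two sides. How large is the shift in the barrier against the geometry's own level? In electronic energy in the gas phase, the change from B3LYP-D3(BJ)/def2-SVP to M06-2X/6-31G(d)//B3LYP-D3(BJ)/def2-SVP raises the barrier, counted from the separated molecules, by 2.4 kcal/mol.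

The second single point uses ωB97X-D/def2-SVP. On the same structures it returns a barrier of 11.5 kcal/mol at ωB97X-D/def2-SVP//B3LYP-D3(BJ)/def2-SVP in the gas phase, in electronic energy, above the separated molecules. For the whole reaction it returns a -21.3 kcal/mol reaction energy at ωB97X-D/def2-SVP//B3LYP-D3(BJ)/def2-SVP in the gas phase, in electronic energy, between the separate, relaxed molecules of the two sides. The same question applies to this level. In electronic energy in the gas phase, the change from B3LYP-D3(BJ)/def2-SVP to ωB97X-D/def2-SVP//B3LYP-D3(BJ)/def2-SVP raises the barrier, counted from the separated molecules, by 3.2 kcal/mol.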